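The acetoxymethyl member is drawn as `CC(=O)OC[C:5](=[O:6])[CH:2]=[C:10]=[O:7].[CH:9]#[CH:3]>>CC(=O)OC[c:5]1[o:6][cH:9][cH:3][c:10](=[O:7])[cH:2]1`, and the phenoxy member as `c1ccc(O[C:5]([CH:2]=[C:10]=[O:7])=[O:6])cc1.[CH:9]#[CH:3]>>c1ccc(O[c:5]2[cH:2][c:10](=[O:7])[cH:3][cH:9][o:6]2)cc1`. Read from left to right, both reactions drawn here are of one class: each is a [4+2] cycloaddition of an alpha-oxoketene with an alkyne to a 4H-pyran-4-one.

Both members have the same reacting atoms. In each alpha-oxoketene, C2 carries the carbonyl carbon C5, which is double-bonded to O6, and is double-bonded to the ketene carbon C10, which bears O7. The partner in both is acetylene, whose two carbons, C9 and C3, are joined by a triple bond. Two bonds form, O6-C9 and C10-C3, so acetylene bridges the ends of the four-atom chain O6, C5, C2, C10. As drawn, neither reaction breaks a bond outright. Among the bonds already present, O6-C5 drops to a single bond, C2-C10 drops to a single bond, C5-C2 rises to a double bond and C9-C3 drops to a double bond. The one changed group sits on C5: an acetoxymethyl group, attached through its methylene carbon, in the acetoxymethyl member, and a phenoxy group, attached through its oxygen, in the phenoxy member. C5 forms no new bond itself, and it is directly bonded to O6, an atom that gains one. Each product is a six-membered ring of O6, C5, C2, C10, C3 and C9, with O7 as the ketone oxygen on C10 and the changed group on C5.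

Both members' barriers are counted from the separated molecules; two barriers that lie 1.0 kcal/mol or less apart count as too close to call; both kinds of energy are computed on one set of geometries, optimised at B3LYP-D3(BJ)/def2-SVP, with the harmonic frequencies from there; all barriers here come from one level, B3LYP-D3(BJ)/def2-SVP, in the gas phase; for the free energies every molecule counts as an ideal gas at 1 atm and 298.15 K; the free energy, unlike the electronic energy, counts that two separate molecules give up free motion to reach one saddle point. In electronic energy the barrier is 15.9 kcal/mol for the acetoxymethyl member and 16.9 kcal/mol for the phenoxy member: 1.0 kcal/mol apart, and so too close to call. For the acetoxymethyl member the barrier in free energy is 26.8 kcal/mol, for the phenoxy member it is 28.2 kcal/mol; the gap is 1.4 kcal/mol, and the lower barrier is the acetoxymethyl member's. With the change of the kind of energy the acetoxymethyl member's barrier moves by +10.9 kcal/mol and the phenoxy member's by +11.3 kcal/mol: the gap (the phenoxy member's barrier less the acetoxymethyl member's) goes from +1.0 kcal/mol to +1.4 kcal/mol and so moves by 0.4 kcal/mol. With 299 pairs of 216 reactions of this class counted, the same change of the kind of energy moves a barrier by 12.7 kcal/mol in the median and a pair's gap by 0.5 kcal/mol, sizes without sign; eight of ten gaps move by 0.8 kcal/mol or less; 196 of the pairs have a gap that is called in electronic energy: in free energy the order is kept in 170 of these, turned round in none and too close to call in 26; this pair is among those counted. Where a further pair of the class comes in, the gap in free energy is estimated as the gap in electronic energy, plus or minus 0.8 kcal/mol in eight cases of ten; against a gap's 0.5 kcal/mol, a barrier's own median move is 12.7 kcal/mol: twice as much or more; how true the harmonic treatment is lies outside these numbers. With 0.4 kcal/mol, the move of this pair's gap lies within the allowance of 0.8 kcal/mol; and an order that cannot be called in electronic energy is called in free energy: the lower barrier is the acetoxymethyl member's.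

How often such an estimate holds was counted on some computed cases of the class; for further cases it may hold less often.

Outside that comparison, on the same geometries, the more reliable ωB97M-V/def2-TZVP gives electronic barriers of 22.5 kcal/mol for the acetoxymethyl member and 24.7 kcal/mol for the phenoxy member. By those values the acetoxymethyl member has the lower barrier.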